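`CC(=O)OC[C:7](=[CH2:1])[CH2:4][N+:8](C)(C)[O-:9]`

Bonds to make and break: C1-O9 has to form and C4-N8 has to break, in `CC(=O)OC[C:7](=[CH2:1])[CH2:4][N+:8](C)(C)[O-:9]>>CC(=O)OC[C:7]([CH2:1][O:9][N:8](C)C)=[CH2:4]`. As drawn, from left to right, this step is a [2,3]-Meisenheimer rearrangement of an allylic amine oxide. Note to self: start at C7, the alkene carbon in the middle of the reactant. It carries three carbon substituents: the terminal methylene C1, joined to it by the double bond; the methylene C4; and a methylene that holds the acetate ester through its oxygen. C4 is bonded to N8, a nitrogen with a formal plus charge. N8 bears two methyl groups and O9, and O9 has the formal minus charge, which leaves the molecule neutral overall. C1 bears two hydrogens and has no heteroatom on it. Across the allyl unit, C7-C4 rises to a double bond and C1-C7 drops to a single bond. New in the product: C1 is a methylene bonded to O9, C4 is a terminal alkene carbon with no heteroatom, N8 is a neutral amine nitrogen, and both formal charges are gone. Geometries from B3LYP-D3(BJ)/def2-SVP; on them electronic energies in the gas phase, barriers from the reactant at its lowest located minimum. -0.7 kcal/mol: by so much this step's barrier moves from B3LYP/def2-SVP, 14.5 kcal/mol, to B3LYP-D3(BJ)/def2-SVP, 13.8 kcal/mol. In its class the 91 steps computed alike have a median move of -0.5 kcal/mol; between -1.2 kcal/mol and +0.2 kcal/mol fall eight of ten moves: this step lies inside that span. Little comes from the class's median move, -0.5 kcal/mol, so look to the allowance; the barrier at B3LYP-D3(BJ)/def2-SVP of a next step computed alike is estimated by its barrier at B3LYP/def2-SVP with the class's median added, give or take 0.7 kcal/mol: in eight of ten cases or more a counted step stayed within the allowance. With nothing added this step's barriers at B3LYP/def2-SVP and at B3LYP-D3(BJ)/def2-SVP lie 0.7 kcal/mol apart; with the median added the sum reads 14.0 kcal/mol and misses by 0.2 kcal/mol: within the allowance. This step is one of the 91 steps counted. On the same geometries the more reliable ωB97M-V/def2-TZVP gives this step a barrier of 24.7 kcal/mol.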